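`COCC[C:8]#[CH:7].C1CO[BH:1]O1`

The bonds to be made, C7-B1 and C8-H1, and the bond to be broken, B1-H1, can be read from the drawing: `COCC[C:8]#[CH:7].C1CO[BH:1]O1>>COCC/[CH:8]=[CH:7]/[B:1]1OCCO1`. The step drawn here, read from left to right, is a hydroboration of an alkyne by a free monomeric borane, boron and hydrogen adding to one side over four centres.

On the left stand two molecules. The first is a terminal alkyne, an open chain with a methyl ether at one end and a carbon-carbon triple bond at the other. C7 is the end carbon of that triple bond and carries a hydrogen. C8 is the inner carbon of the triple bond and carries two methylene groups ending in the methoxy group. The second molecule is a five-membered ring made of boron, two oxygens and two methylene carbons. Its boron, B1, holds one hydrogen, H1. On the right stands one molecule, an alkenyl boronate ester, in which the chain and the boron ring are joined through a carbon-carbon double bond. The new C7-B1 bond puts boron on the end carbon, and the new C8-H1 bond puts the hydrogen from boron on the carbon with the chain. B1-H1 is lost. C7-C8 is triple on the left and double on the right. The product is drawn trans: the chain on C8 and the boron ring on C7 stand on opposite sides of that double bond.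

Both reaction energies are taken between the separate, relaxed molecules of the two sides, the reactant side's energy being taken off the product side's; the class is one in which two molecules become one; geometries, harmonic frequencies and energies are all computed at B3LYP-D3(BJ)/def2-SVP in the gas phase; 298.15 K, every species an ideal gas at 1 atm. This step's reaction energy is -52.0 kcal/mol in electronic energy and -38.0 kcal/mol in free energy: a correction of +14.0 kcal/mol. Two molecules end as one, so free motion has turned into vibration: the entropy term alone comes to +10.6 kcal/mol; the remaining +3.4 kcal/mol of the correction comes from zero-point energy and thermal enthalpy. Whatever the class, over 22,021 computed steps in which two molecules become one, the largest with 28 non-hydrogen atoms, the middle one of the corrections is +18.1 kcal/mol; four in five stay between +16.1 kcal/mol and +19.7 kcal/mol; where no class is known, add 18.1 kcal/mol to the electronic reaction energy and keep a margin of 2.0 kcal/mol. That margin comes from the classes counted, most of them cycloadditions, and does not hold for every class: many steps that join two molecules add only about 15 kcal/mol. In this class by itself 104 steps are counted: a median correction of +15.4 kcal/mol, with four in five from +13.8 kcal/mol to +16.6 kcal/mol; this step's own correction lies inside that range. Knowing the class sharpens the estimate: add 15.4 kcal/mol to the electronic reaction energy of a further step to reach the one in free energy, margin 1.6 kcal/mol (how far that range reaches from its median); it is the correction's spread that the margin measures: how accurate the reaction energy is at this level is another matter. For this step the coarser estimate is -33.9 kcal/mol, the computed value -38.0 kcal/mol: 4.1 kcal/mol away, outside the coarser rule's margin of 2.0 kcal/mol. Worked with the class's median, -52.0 kcal/mol plus 15.4 kcal/mol comes to -36.6 kcal/mol, 1.4 kcal/mol from the computed -38.0 kcal/mol, inside the class's margin of 1.6 kcal/mol; on this step the class's rule is the closer of the two.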